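Start with what you can read off the drawing, the groups on and next to the reacting atoms: `CC(=O)c1cc[n:7]cc1.[CH2:5]1[O:3][O:9]1>>CC(=O)c1cc[n+:7]([O-:3])cc1.[CH2:5]=[O:9]`. As drawn, from left to right, this step is an oxidation of a pyridine at nitrogen to its N-oxide by a dioxirane.

What sits at N7 in `CC(=O)c1cc[n:7]cc1`? You see two ring carbons as its neighbours, and N7 itself carries no hydrogen and no substituent. The acetyl group stands on the ring carbon opposite N7. Now take the partner, `[CH2:5]1[O:3][O:9]1`: this is the parent dioxirane, a three-membered ring. Its ring atoms are C5, O3 and O9; C5 is a methylene carbon with two hydrogens, and O3 and O9 are bonded to each other and carry no hydrogen.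

And on the right-hand side? You find `CC(=O)c1cc[n+:7]([O-:3])cc1`, where N7 bears a formal positive charge and O3, bonded to N7 alone, a formal negative charge. Next to it stands formaldehyde, `[CH2:5]=[O:9]`, built from C5, O9 and the two hydrogens of C5.

Which bond is new? N7-O3 forms. Which bonds are gone? O3-O9 breaks, and O3-C5 breaks, and O3 passes to N7. What becomes of the other two ring atoms? The single bond O9-C5 rises to a double bond.

The comparison is of electronic energies in the gas phase; a reaction energy is the difference between the separate, relaxed molecules of the two sides; one set of geometries, optimised at B3LYP-D3(BJ)/def2-SVP, serves both levels. This step's reaction energy is -36.2 kcal/mol at B3LYP/def2-SVP and -37.0 kcal/mol at B3LYP-D3(BJ)/def2-SVP; the shift is -0.8 kcal/mol. Within the class, over 36 counted steps, the median shift is -0.7 kcal/mol and eight of ten fall between -1.3 kcal/mol and -0.3 kcal/mol; this step is not among those counted; it lies inside that span. As to a further step of the class, take 0.7 kcal/mol off the value at B3LYP/def2-SVP, and the result estimates that step's reaction energy at B3LYP-D3(BJ)/def2-SVP, usually to within 0.6 kcal/mol, as far as that span reaches from the median; it is the shift's spread that the margin measures: how near either level comes to the true value is another matter; the margin, 0.6 kcal/mol, is more than half of the median's 0.7 kcal/mol: the rule tells which way the reaction energy shifts rather than by how much. Worked on this step, -36.2 kcal/mol less 0.7 kcal/mol makes -36.9 kcal/mol, where B3LYP-D3(BJ)/def2-SVP gives -37.0 kcal/mol, 0.1 kcal/mol away, inside the margin; taken over unchanged, the value at B3LYP/def2-SVP would lie 0.8 kcal/mol from the one at B3LYP-D3(BJ)/def2-SVP.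

How often such an estimate holds was counted on some computed cases of the class; for further cases it may hold less often.

This step's reaction energy is better taken from ωB97M-V/def2-TZVP, which on the same geometries gives -29.0 kcal/mol.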